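Which bonds change in the step `CCO[C:9](/[CH:7]=[N:8]/C)=[CH:1]/[O:5][SiH:6](C)C>>CCO/[C:9](=[CH:7]/[N:8](C)[SiH:6](C)C)[CH:1]=[O:5]`, and what barrier does the calculation give it? The bond N8-Si6 has to form and the bond O5-Si6 has to break. As drawn, from left to right, this step is a 1,5-shift of a silyl group from oxygen to nitrogen. The reactant is a silyl enol ether: O5 stands on C1, and C1 is double-bonded to C9. C9 bears an ethoxy group and is bonded to C7, the carbon of an imine, which is double-bonded to N8. C1 and C7 each bear one hydrogen. N8 bears a methyl group. Si6 is a silicon with one hydrogen and two methyl groups besides its bond to O5. Along the chain from O5 to N8 the drawing changes at every link: C1-O5 rises to a double bond, C9-C1 drops to a single bond, C7-C9 rises to a double bond, and N8-C7 drops to a single bond. The product is an aldehyde at C1, with O5 bearing C1 alone, and an enamine at N8, which now bears Si6, C7 and its methyl group. The geometries come from B3LYP-D3(BJ)/def2-SVP; the barriers, electronic energies in the gas phase, count from the reactant at its lowest located minimum. The barrier of this step: 8.1 kcal/mol at M06-2X/def2-TZVP; 6.9 kcal/mol at ωB97M-V/def2-TZVP; the move, -1.2 kcal/mol. Eight of ten of the 64 steps of its class computed alike show a move between -1.8 kcal/mol and -0.7 kcal/mol, with a median of -1.2 kcal/mol: this step lies inside that span. Take the barrier at M06-2X/def2-TZVP of a next step computed alike and add the median of its class; the barrier at ωB97M-V/def2-TZVP should lie within 0.6 kcal/mol of that: of the steps counted, eight of ten or more bear that out. Left as it stands, this step's 8.1 kcal/mol at M06-2X/def2-TZVP lies 1.2 kcal/mol from its barrier at ωB97M-V/def2-TZVP; the class's median added gives a sum of 6.9 kcal/mol, 0.0 kcal/mol away: within the allowance. This step is itself among the 64 steps counted.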